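`[CH2:5]=[O+:7][O-:2].O=C1CC[CH:6]=[C:1]1Br`

Bromine sits on C1 of the enone `O=C1CC[CH:6]=[C:1]1Br`, and the ring's ketone carbon is bonded directly to C1. C6, the other alkene carbon, carries one hydrogen and a ring methylene. The ring of this cyclopentenone has five atoms. The partner `[CH2:5]=[O+:7][O-:2]` is formaldehyde oxide: C5 is a methylene end, O7 in the middle carries the formal positive charge, and O2 at the far end carries the formal negative charge. Drawn in full, the step is `[CH2:5]=[O+:7][O-:2].O=C1CC[CH:6]=[C:1]1Br>>O=C1CC[C@@H:6]2[CH2:5][O:7][O:2][C@:1]12Br`. The step drawn here, read from left to right, is a 1,3-dipolar cycloaddition of a carbonyl oxide to an alkene.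

The product is `O=C1CC[C@@H:6]2[CH2:5][O:7][O:2][C@:1]12Br`, a bicycle in which a new five-membered ring with two neighbouring oxygens is fused to the carbocycle. The new bonds are C5-C6 and O2-C1. C5-O7 drops to a single bond, and C6-C1 drops to a single bond, which is also the edge shared by the two rings. C5 is now a methylene between C6 and O7, and both formal charges are gone. C1 carries bromine, O2, the ketone carbon and C6. C6 carries C5, C1, its hydrogen and the ring methylene. The drawing gives C1 and C6 as defined stereocentres.

Each reaction energy is taken between the separate, relaxed molecules of the two sides; both levels are run on one set of geometries, from B3LYP-D3(BJ)/def2-SVP; the comparison is of electronic energies in the gas phase. This step's reaction energy is -61.9 kcal/mol at B3LYP-D3(BJ)/def2-SVP and -64.6 kcal/mol at ωB97M-V/def2-TZVP; that is a shift of -2.7 kcal/mol. Among the 241 steps counted for this class, the shift has its median at -4.2 kcal/mol; -5.1 kcal/mol to -3.0 kcal/mol holds eight of ten; among those counted, this step lies over that span. As to a further step of the class, take 4.2 kcal/mol off its reaction energy at B3LYP-D3(BJ)/def2-SVP to estimate the one at ωB97M-V/def2-TZVP, give or take 1.2 kcal/mol, that span's farthest reach from its median; what the margin covers is the shift's spread among the counted steps, not the error of either level. Applied to this step, the rule turns -61.9 kcal/mol into -66.1 kcal/mol (less 4.2 kcal/mol); the calculation at ωB97M-V/def2-TZVP has -64.6 kcal/mol; the difference, 1.5 kcal/mol, is outside the margin.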